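What do the drawn structures show before any energy is asked for? In `C[N:4]([C:5](=O)[OH:7])[C:2](N)=O` the nitrogen N4 carries three groups: a methyl group, the carbon C2 of an amide-type carbonyl that also bears an amino group, and the carbon C5 of a carboxyl group whose hydroxyl oxygen is O7. The products are `C[N:4]=[C:5]=O` and `N[C:2](=O)[OH:7]`. In the one, N4 keeps its methyl group and C5; in the other, O7 sits on C2 with its hydrogen still attached. So the hydroxyl group has to change carbons. The bond C2-O7 forms, N4-C2 breaks and C5-O7 breaks, while N4-C5 rises to a double bond. The four atoms named in these bonds are joined in a ring of four atoms at the saddle point.

What has to be fixed before a barrier means anything? One must know the convention, and here energies are given in electronic energy at B3LYP-D3(BJ)/def2-SVP in the gas phase, unless something else is named, and a barrier is counted from the minimum at the reactant end of the path. The saddle point and the minima on both sides of it were optimised at B3LYP-D3(BJ)/def2-SVP; every other level enters as a single point on those geometries.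

How high is the climb at the geometry's own level? The calculation gives a barrier in electronic energy above the minimum at the reactant end of the path at B3LYP-D3(BJ)/def2-SVP in the gas phase that comes to 65.0 kcal/mol. And where does the path end? For the product side the calculation gives a reaction energy of 9.0 kcal/mol in electronic energy between the minima at the two ends of the path at B3LYP-D3(BJ)/def2-SVP in the gas phase.

How much does the number move when the level is changed? Take M06-2X/def2-TZVP next. There the calculation gives a barrier in electronic energy above the minimum at the reactant end of the path at M06-2X/def2-TZVP//B3LYP-D3(BJ)/def2-SVP in the gas phase that comes to 67.0 kcal/mol. Set against the geometry's own level, going from B3LYP-D3(BJ)/def2-SVP to M06-2X/def2-TZVP//B3LYP-D3(BJ)/def2-SVP, in electronic energy in the gas phase, raises the barrier, counted from the minimum at the reactant end of the path, by 2.0 kcal/mol. For the two ends of the path the calculation gives a reaction energy of 9.2 kcal/mol in electronic energy between the minima at the two ends of the path at M06-2X/def2-TZVP//B3LYP-D3(BJ)/def2-SVP in the gas phase.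

What does the remaining level say of the same saddle point? The calculation gives a barrier in electronic energy above the minimum at the reactant end of the path at ωB97M-V/def2-TZVP//B3LYP-D3(BJ)/def2-SVP in the gas phase that comes to 64.4 kcal/mol. The two ends are separated by a reaction energy of 9.8 kcal/mol in electronic energy between the minima at the two ends of the path at ωB97M-V/def2-TZVP//B3LYP-D3(BJ)/def2-SVP in the gas phase. As for the shift of the barrier, going from B3LYP-D3(BJ)/def2-SVP to ωB97M-V/def2-TZVP//B3LYP-D3(BJ)/def2-SVP, in electronic energy in the gas phase, moves the barrier, counted from the minimum at the reactant end of the path, by 0.6 kcal/mol, which counts as about the same.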